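`CC(=O)[N-:1][N+:5](C)=[CH2:6].CCC[CH:9]=[CH2:8]`

An acetyl group on N1, a methyl group on N5 and a propyl group on C9 are the substituents that stand on the reacting atoms in `CC(=O)[N-:1][N+:5](C)=[CH2:6].CCC[CH:9]=[CH2:8]>>CCC[C@H:9]1[N:1](C(C)=O)[N:5](C)[CH2:6][CH2:8]1`. The step drawn here, read from left to right, is a 1,3-dipolar cycloaddition of an azomethine imine to an alkene. The azomethine imine `[CH2:6]=[N+:5](C)[N-:1]C(C)=O` is a neutral molecule that carries two formal charges: N1 has a formal negative charge and N5 a formal positive charge. N1 and N5 are joined by a single bond, and N5 is joined by a double bond to C6, a methylene end with two hydrogens and no other substituent. The three reacting atoms of this partner therefore run in a chain from N1 through N5 to C6, with the carbonyl carbon of the acetyl group directly attached to N1. The alkene `[CH2:8]=[CH:9]CCC` has a terminal double bond between C8 and C9. C8 is a methylene end, and C9 carries one hydrogen and the propyl chain. Two bonds form in this step. C6-C8 joins the two methylene ends, and N1-C9 joins the negatively charged nitrogen to the propyl-bearing carbon of the alkene. C6-N5 drops to a single bond, and C8-C9 drops to a single bond. The two molecules become one, and no atom is lost. The product `CCC[C@@H:9]1[CH2:8][CH2:6][N:5](C)[N:1]1C(C)=O` contains a new five-membered ring made up of N1, N5, C6, C8 and C9, and N1 and N5 carry no formal charge. N1 now bears the acetyl group and C9, and C9 is a stereocentre bearing the propyl chain, N1, C8 and one hydrogen. Electronic energies in the gas phase, barriers from the separated molecules; both levels on geometries from B3LYP-D3(BJ)/def2-SVP. This step's barrier reads 6.5 kcal/mol at B3LYP-D3(BJ)/def2-SVP and 10.1 kcal/mol at B3LYP-D3(BJ)/def2-TZVP, a move by +3.6 kcal/mol. Among the 95 steps of its class computed alike the median move is +4.2 kcal/mol; between +3.5 kcal/mol and +5.0 kcal/mol lie eight of ten: this step lies inside that span. In eight of ten or more of these steps the class's median, added to the barrier at B3LYP-D3(BJ)/def2-SVP, gave the barrier at B3LYP-D3(BJ)/def2-TZVP to within 0.8 kcal/mol: on a next step of the class computed alike allow for that much. This step's own sum, 10.7 kcal/mol, misses its barrier at B3LYP-D3(BJ)/def2-TZVP by 0.6 kcal/mol: within the allowance; with nothing added the two barriers lie 3.6 kcal/mol apart; this step is itself among the 95 steps counted.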